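`COc1cccc([N:7]2[CH2:8][C:1]2(C#N)C#N)c1`

Two cyano groups sit on C1, and an aryl ring with a methoxy group meta to the nitrogen sits on N7; C8, joined to both, is a methylene carbon. The reactant is an aziridine, a three-membered ring of one nitrogen and two carbons, and the aryl ring stands outside it. The step as drawn is `COc1cccc([N:7]2[CH2:8][C:1]2(C#N)C#N)c1>>COc1cccc([N+:7](=[CH2:8])[C-:1](C#N)C#N)c1`.

Reading across the arrow, C1-C8 breaks and the aziridine ring is gone. N7-C8 rises to a double bond. N7 stays joined to C1 and to the aryl ring, so the product is an open chain C8, N7, C1 with the nitrogen in the middle. Count the bonds at each atom. N7 has three bonds in the reactant and four in the product, counting the double bond as two, so it carries a formal positive charge. C1 has four bonds in the reactant and three in the product, and it carries a formal negative charge. C8 has four bonds on both sides: it keeps both hydrogens and trades its bond to C1 for a second bond to N7. In the drawing, the pair of electrons that joined C1 to C8 ends up as a lone pair on C1, and the lone pair on N7 becomes the second bond between N7 and C8.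

One bond breaks and none forms, and the product is an isomer of the reactant: every atom is still there and no hydrogen moves. The cyano groups stay on C1, the methoxy group stays on the aryl ring, and the drawn bonds within these groups are the same on both sides. The product, with its positive nitrogen and negative carbon in one neutral molecule, is an azomethine ylide. How high is the saddle point between the closed ring and the open chain?

No structure was relaxed in a solvent: each number there rests on single points at the gas-phase geometries and is set against the gas phase; energies are electronic, at B3LYP-D3(BJ)/def2-SVP, the barrier counted from the minimum at the reactant end of the path; 0.5 kcal/mol or less counts as about the same. The calculation finds a barrier of 24.0 kcal/mol in the gas phase for this step. For acetonitrile, the conductor-like model lowers the barrier by 1.8 kcal/mol; SMD lowers it by 1.6 kcal/mol. For toluene, the conductor-like model lowers the barrier by 0.8 kcal/mol; SMD lowers it by 1.1 kcal/mol. Of the two solvents in the conductor-like model, acetonitrile gives the lower barrier, by 1.0 kcal/mol. The charges are IAO charges. The labelled atoms as drawn are N7, the nitrogen bearing the aryl ring, C8, the methylene carbon, and C1, the carbon bearing the cyano groups: at them C1-C8 breaks and N7-C8 rises to a double bond. Signs aside, the labelled atoms bear 0.14 e less charge at the transition state than at the reactant end of the path. In every 100 steps computed alike whose labelled atoms bear over 0.10 e less charge, signs aside, at the transition state, acetonitrile in the conductor-like model lowers the barrier in 31, raises it in 33 and leaves it about the same in 36: this step belongs to the 31 with the lower barrier; in SMD acetonitrile lowers this step's barrier. With the geometries unchanged, a better level, ωB97M-V/def2-TZVP, gives this step a gas-phase barrier of 31.9 kcal/mol.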